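The bonds to make and to break can be read straight off the drawing: `CC(C)(C)/[CH:9]=[CH:6]/C(=[OH+])[C:8](C)=[CH2:1]>>CC(C)(C)[C@H:9]1[CH2:1][C+:8](C)C(O)=[CH:6]1`. The step drawn here, read from left to right, is a Nazarov cyclisation.

The job comes down to one new carbon-carbon bond. C1-C9 forms, and it joins the two outer ends of the chain. Nothing on this list comes apart completely. C1-C8 drops to a single bond. C6-C9 drops to a single bond.

The starting species is `[CH2:1]=[C:8](C)C(=[OH+])/[CH:6]=[CH:9]/C(C)(C)C`, a ketone protonated on oxygen. The whole species carries one positive formal charge, drawn on that oxygen. Two alkene arms hang on the central carbon, the one that bears the oxygen. In one arm, C8 is the inner carbon and C1 the methylene end. C8 bears a methyl group, and C1 bears two hydrogens and no other group. In the other arm, C6 is the inner carbon and C9 the outer one. C6 and C9 bear one hydrogen each, and C9 also bears a tert-butyl group. The double bond between these two atoms is drawn trans.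

The product is `C[C+:8]1[CH2:1][C@H:9](C(C)(C)C)[CH:6]=C1O`. It holds a five-membered ring made of carbon atoms alone. Going round it, one meets C9, C1, C8, the carbon with the hydroxy group, C6, and then C9 again. C1 is now a ring methylene. C8 still bears its methyl group, and the positive formal charge is now drawn on this atom. C9 still bears its tert-butyl group and its hydrogen, and it is drawn as a stereocentre with one defined configuration. C6 keeps its hydrogen. The carbon-oxygen double bond of the left side is a single bond to a hydroxy group on the right side, and the carbon holding that group is now doubly bonded within the ring.

Energies are electronic, at B3LYP-D3(BJ)/def2-SVP in the gas phase, counted from the minimum at the reactant end of the path; how far a bond has come means the share made of its change in Wiberg bond order between the path's two ends. 15.3 kcal/mol up to the saddle point, -5.7 kcal/mol from end to end of the path. The saddle point has C1-C9 at 2.12 Å (bond order 0.43). The 48 steps of its class, computed alike, have a median of 43% for how far the forming bond has come at the saddle point, and eight of ten lie between 32% and 51%; here it is 41%: this step lies inside that span. Up to a reaction energy of -4.2 kcal/mol, their median, these steps make up the half with the lower reaction energies, with saddle points at a median of 36%; the other half at 48%: in this class the bonds have come less far at the saddle points of the steps with the lower reaction energies; this step is of the half with the lower reaction energies. Its class beside two others computed alike, in the order of their median reaction energies; each gives that median and the median of how far the bonds have come at the saddle points: an allylboration of an aldehyde, 88 steps: -35.9 kcal/mol, 38%; a retro-Diels-Alder loss of dinitrogen from a 3,6-dihydropyridazine to a diene, 327 steps: -31.5 kcal/mol, 39%; this step's class, 48 steps: -4.2 kcal/mol, 43%. On a next step of this step's class allow for 11 points to either side of the class's median: eight of ten or more of its steps lie within that; less far the lower that next step's reaction energy.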